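In the nitrone `[CH2:5]=[N+:4]([O-:2])CC`, the nitrogen N4 carries an ethyl group and a formal positive charge, the oxygen O2 carries a formal negative charge, and C5 is a methylene end double-bonded to N4. In the imine `C/[N:1]=[CH:3]/CC(F)(F)F`, N1 carries a methyl group, while C3 carries one hydrogen and a trifluoroethyl group, whose methylene stands between C3 and the carbon with the three fluorines. The step as drawn is `CC[N+:4](=[CH2:5])[O-:2].C/[N:1]=[CH:3]/CC(F)(F)F>>CC[N:4]1[CH2:5][N:1](C)[C@@H:3](CC(F)(F)F)[O:2]1`. The step drawn here, read from left to right, is a 1,3-dipolar cycloaddition of a nitrone to an imine.

Two bonds form: C5-N1 joins the methylene end of the nitrone to the imine nitrogen, and O2-C3 joins the nitrone oxygen to the imine carbon. C5-N4 drops to a single bond. N1-C3 drops to a single bond. The product `CC[N:4]1[CH2:5][N:1](C)[C@@H:3](CC(F)(F)F)[O:2]1` is one molecule built on a saturated five-membered ring, with the atoms in the sequence N4, C5, N1, C3, O2, and it bears no formal charges. C5 links the two ring nitrogens. C3, with four different substituents, is a stereocentre, and the product is drawn with one configuration there.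

Only the level of the energy changes: the geometries are those of B3LYP-D3(BJ)/def2-SVP; electronic energies in the gas phase are used throughout; reaction energies are differences between the separate, relaxed molecules of the two sides. At B3LYP-D3(BJ)/def2-SVP this step's reaction energy is -23.6 kcal/mol; at B3LYP-D3(BJ)/def2-TZVP it is -14.9 kcal/mol; the shift is +8.7 kcal/mol. Over 73 counted steps of this class, the median shift is +7.7 kcal/mol, with eight of ten between +6.9 kcal/mol and +9.6 kcal/mol; this step is among those counted and lies inside that span. On a further step of the class, the class's rule gives its reaction energy at B3LYP-D3(BJ)/def2-TZVP as the one at B3LYP-D3(BJ)/def2-SVP plus 7.7 kcal/mol, allowing 1.9 kcal/mol, as far as that span reaches from the median; what the margin covers is the shift's spread among the counted steps, not the error of either level. This step by the rule: -23.6 kcal/mol plus 7.7 kcal/mol comes to -15.9 kcal/mol; the value computed at B3LYP-D3(BJ)/def2-TZVP is -14.9 kcal/mol; 1.0 kcal/mol apart, inside the margin. On the same geometries the more reliable ωB97M-V/def2-TZVP gives this step a reaction energy of -25.8 kcal/mol.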